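Start with what flanks the carbonyl carbon in each drawing. In compound P, `c1cc(ccc1)C(=O)N1CC[CH2:4][N:5]([C:1]([C@](C(F)(F)F)(O)C)=[O:3])[CH2:2]C1`, C1 carries O3 and a fully substituted carbon bearing a methyl, a hydroxyl and a trifluoromethyl group, while N5 sits in a seven-membered ring whose far nitrogen holds a benzoyl group. In compound Q, `[O:6]=[C:11]([N:10]1[CH2:8]C2(CCN(Cc3ccc(Cl)cc3)CC2)OC[CH2:9]1)[c:7]1sccc1`, C11 carries O6 and a thiophene ring through C7, while N10 sits in a six-membered morpholine ring, spiro-joined to a piperidine with a chlorobenzyl group on its nitrogen. Each shows a rotation around the carbon-nitrogen bond of a tertiary amide. Alike at the moving part: a carbonyl carbon joined to a ring nitrogen, and that nitrogen flanked by two ring methylene carbons, C2 and C4 in compound P, C8 and C9 in compound Q. Different at the moving part: the carbonyl partner is a saturated carbon in compound P and an aromatic ring carbon in compound Q. The flanking carbons are also distinct within each ring. C2 and C4 start bridges of unequal length toward the far nitrogen, and C8 leads to the spiro carbon, whereas C9 leads to the methylene beside the ring oxygen. Energies and geometries come from a neural network potential, OrbMol v2. Now the walk through the turn, first drawing first. The side of O3 of compound P is held by C4 before the turn and by C2 after the turn. The measure is gas-phase electronic energy, from the starting minimum. The path tops out at a saddle point 15.2 kcal/mol above the start for compound P. A single starting conformer stands behind each barrier. C1-N5 of compound P reads 1.42 Å at the saddle point, against 1.35 Å before the turn and 1.35 Å after the turn. Counted from the start, the final form of compound P is 2.8 kcal/mol higher. The second drawing gets the same walk. The side of O6 of compound Q is held by C8 before the turn and by C9 after the turn. Its crest is a saddle point 10.2 kcal/mol above the start for compound Q. C11-N10 of compound Q moves from 1.36 Å through 1.43 Å at the saddle point to 1.37 Å. The group joined through C11-C7 of compound Q turns as well. That group is the thiophene ring, riding on the carbonyl carbon. End minus start of compound Q is 0.3 kcal/mol, too little to call one the lower. Now the two side by side. Compound Q passes over a barrier 5.0 kcal/mol lower than that of compound P. Keep the benzoyl group and the chlorobenzyl piperidine in view when reading that gap. These molecules differ in more than the groups next to the axis. One note on the paths themselves. Each molecule has one located saddle point here, and others may exist. Last, a note on where the numbers come from. OrbMol v2 was trained to match ωB97M-V/def2-TZVPD.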